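`C[C@@H:5]1[N:2]=[N:9][CH2:1][CH:8]=[C:4]1C1CC1`

C5-N2 and C1-N9 are the two bonds to break in `C[C@@H:5]1[N:2]=[N:9][CH2:1][CH:8]=[C:4]1C1CC1>>C/[CH:5]=[C:4](/C1CC1)[CH:8]=[CH2:1].[N:2]#[N:9]`, and what has to be made is extra bonding between atoms already joined.

As drawn, from left to right, this step is a retro-Diels-Alder loss of dinitrogen from a 3,6-dihydropyridazine to a diene.

What is the reactant? It is a six-membered ring of C5, N2, N9, C1, C8 and C4, with a double bond between N2 and N9 and another between C8 and C4.

What sits at the carbons that carry the nitrogens? C5 bears a methyl group and one hydrogen, and it is a stereocentre as drawn. C1 is a methylene carbon with two hydrogens. C4, the ring neighbour of C5, bears a cyclopropyl group, and C8, the ring neighbour of C1, bears one hydrogen.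

What do the products look like? The two nitrogens leave as dinitrogen, and N9-N2 rises to a triple bond. The six-membered ring is gone, and the four carbons form an open chain: C5-C4 rises to a double bond, C8-C1 rises to a double bond, and C4-C8 drops to a single bond. C1 is now a methylene end, and across C5-C4 the methyl group stands trans to the cyclopropyl group.

One level serves throughout, B3LYP-D3(BJ)/def2-SVP, and the energies are electronic; nothing was optimised in a solvent model: the gas-phase geometries are kept, and the energy in such a model is computed on them as they are; each barrier stands above the reactant at its lowest located minimum.

The barrier of this step is 14.1 kcal/mol in the gas phase, 15.0 kcal/mol in a conductor-like polarizable continuum model of toluene: a change of +0.9 kcal/mol.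

Across the 345 steps counted in this class, the shift of the barrier has +1.0 kcal/mol as its median and +0.5 kcal/mol to +1.2 kcal/mol as the span of eight in ten; this step belongs to those counted and lies within that span.

Turning to a further step of this class, the barrier in the conductor-like model of toluene is estimated as the one in the gas phase plus 1.0 kcal/mol; the margin that goes with the estimate is 0.5 kcal/mol, the span's greatest distance from the median; the margin is on the shift alone, not on how true the continuum model is.

Carried out on this step, the rule gives 14.1 kcal/mol plus 1.0 kcal/mol, that is 15.1 kcal/mol, while the conductor-like model of toluene gives 15.0 kcal/mol; the gap, 0.1 kcal/mol, lies inside the margin; the barrier in the gas phase, left as it is, lies 0.9 kcal/mol from the value computed in the conductor-like model of toluene.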